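The bonds to be made and broken can be read off the reaction as drawn: `[H]/N=C\[C:7]([C:9]#N)(/[CH:6]=[N:5]/[H])[NH2:1]>>[H]/N=C\[C:7]([CH:6]([C:9]#N)[NH2:5])=[N:1]/[H]`. A class means here the same pattern of bonds that form, break or change their order, between the same elements; its members are steps of two public data sets, computed anew.

Two bonds form, C6-C9 and N5-H1, and two break, C7-C9 and N1-H1. The reactant `[H]/N=C\[C:7]([NH2:1])([C:9]#N)/[CH:6]=[N:5]/[H]` has no ring and is built around one quaternary carbon, C7. Four groups sit on C7: an amino group through N1, a cyano group through C9, an imine group whose carbon is C6 and whose nitrogen is N5, and a second imine group of the same kind, which stands outside the reacting atoms. N1 bears two hydrogens, one of them H1. C6 bears one hydrogen and is doubly bonded to N5, which also bears one hydrogen. C9 is triply bonded to its nitrogen, and that triple bond stays as drawn on both sides of the reaction: the cyano group changes its point of attachment as a whole, from C7 to the neighbouring C6. H1 passes from one nitrogen to the other, from N1 to N5. C6 and C7 stay joined to each other on both sides of the reaction. C7-N1 rises to a double bond, and C6-N5 drops to a single bond. At the saddle point the reacting atoms form a ring of six atoms. In the product `[H]/N=C\[C:7](=[N:1]/[H])[CH:6]([NH2:5])[C:9]#N`, N1 bears one hydrogen and N5 bears two, the former H1 among them; C6 bears its hydrogen, the cyano group and N5, and C7 bears N1, C6 and the untouched imine group.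

Geometries from B3LYP-D3(BJ)/def2-SVP; on them electronic energies in the gas phase, barriers from the minimum at the reactant end of the path. 50.4 kcal/mol at B3LYP/def2-SVP, 50.6 kcal/mol at B3LYP-D3(BJ)/def2-SVP: this step's barrier moves by +0.2 kcal/mol between the two. Over 42 steps of the class, computed alike, that change has a median of -0.8 kcal/mol; its middle eight tenths run from -2.1 kcal/mol to +0.1 kcal/mol: this step lies over the upper end of that span. What to allow for on a next step of this class computed alike: 1.3 kcal/mol around the barrier at B3LYP/def2-SVP with the class's median added, as in eight of ten or more of these steps. For this step the sum is 49.6 kcal/mol and the barrier at B3LYP-D3(BJ)/def2-SVP 50.6 kcal/mol: 1.0 kcal/mol apart, within the allowance; the allowance is the longer of the span's two sides, so a step beyond the span's nearer end can still lie within the allowance; with nothing added the two barriers lie 0.2 kcal/mol apart; this step is one of the 42 steps counted.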